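`F[Si:6](F)(F)[CH2:1]/[CH:3]=[CH:7]/C1CCC1`

Note to self on this step. Si6-C7 has to form and Si6-C1 has to break, and those are the two bonds that the drawing makes and breaks at silicon. The reaction as drawn: `F[Si:6](F)(F)[CH2:1]/[CH:3]=[CH:7]/C1CCC1>>F[Si:6](F)(F)[C@H:7](C1CCC1)[CH:3]=[CH2:1]`. As drawn, from left to right, this step is a 1,3-silyl shift of an allylsilane.

Reading the left side by hand: Si6 carries three fluorine atoms and sits on C1, a methylene carbon. C1 is joined to C3, and C3 is joined to C7 by the double bond. C7 carries one hydrogen and the cyclobutyl ring, a ring of four carbons that is drawn alike on both sides. So the three reacting carbons run C1, C3, C7 in a chain, with silicon on one end of it. C3 carries one hydrogen on both sides and keeps its place in the middle of the chain.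

Reading the right side: Si6 still has its three fluorine atoms, and its carbon is now C7. C7 holds four different groups: silicon, the ring, C3 and one hydrogen. It is a stereocentre in the drawing. C1 has become the methylene end of a vinyl group. C1-C3 rises to a double bond. C3-C7 drops to a single bond. C1 and C7 are not bonded to each other on either side; C3 stands between them. Silicon has to get from C1 to C7 in this one step.

Now for energies and bond orders. Energies are given in electronic energy at B3LYP-D3(BJ)/def2-SVP in the gas phase, unless something else is named, and a barrier is counted from the minimum at the reactant end of the path. Also, the bond orders are of Wiberg's kind, in the IAO basis.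

Look at Si6 and its two carbons, C7 and C1. The point at 1% of the stretch of the path in which the bonds change has an electronic energy at B3LYP-D3(BJ)/def2-SVP in the gas phase of 23.3 kcal/mol above the minimum at the reactant end of the path, with 2.72 Å for Si6-C7 (bond order 0.06), 1.87 Å for Si6-C1 (0.80).

How high is the top of the path? The calculation gives a barrier of 45.9 kcal/mol in electronic energy above the minimum at the reactant end of the path at B3LYP-D3(BJ)/def2-SVP in the gas phase. Beside it stands a barrier of 46.6 kcal/mol in electronic energy above the minimum at the reactant end of the path at ωB97M-V/def2-TZVP//B3LYP-D3(BJ)/def2-SVP in the gas phase.

Where does the transition state lie? 53% of the stretch of the path in which the bonds change lies before the transition state. How does it rank as early or late? Early or late is judged here by the bond orders: on average the two forming and breaking bonds have come 50% of their way at the transition state (early under 40%, late over 60%), which makes it central; the place on the way, in per cent of the stretch, is a second measure. Along the path the bonds change in one stage.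

What are Si6-C7 and Si6-C1 at the next point to check? The point at 50% of the stretch of the path in which the bonds change has an electronic energy at B3LYP-D3(BJ)/def2-SVP in the gas phase of 45.7 kcal/mol above the minimum at the reactant end of the path, with 2.19 Å for Si6-C7 (bond order 0.33), 2.14 Å for Si6-C1 (0.39). At 50% of that stretch the path is not yet at its end: the energy there lies 43.8 kcal/mol above the minimum at the product end of the path. Last comes a reaction energy in electronic energy between the minima at the two ends of the path at B3LYP-D3(BJ)/def2-SVP in the gas phase that comes to 1.9 kcal/mol.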